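Notes on this step, for later. Begin at the reactant end of the path, with the two molecules as drawn and no bond yet between them: `C[C:2]#[N+:4][CH2-:5].FC(F)[C:7]1=[CH:8]CCCC1>>C[C:2]1=[N:4][CH2:5][C@H:8]2CCCC[C@@:7]12C(F)F`.

One molecule is `[CH2-:5][N+:4]#[C:2]C`, a chain of four heavy atoms: a methyl group on C2, C2 triple-bonded to N4, and N4 joined to C5, a methylene end. N4 carries the formal positive charge and C5 the formal negative one. The other molecule is `FC(F)[C:7]1=[CH:8]CCCC1`, a six-membered ring with one double bond, C7-C8. C7 bears the difluoromethyl group and C8 carries one hydrogen. The other four ring atoms are methylene carbons, and none of their bonds is drawn as changing.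

Now read across the arrow. Two bonds form, C2-C7 and C5-C8, so C2 is the atom that meets C7, and C5 is the atom that meets C8. C7-C8 drops to a single bond. The product `C[C:2]1=[N:4][CH2:5][C@H:8]2CCCC[C@@:7]12C(F)F` has a five-membered ring fused to a six-membered ring. The new ring holds C2, N4, C5, C8 and C7, and C7 and C8 are the atoms shared by both rings. C7 keeps the difluoromethyl group and C2 keeps its methyl group. In the product C2 is doubly bonded to N4, and the formal charges drawn on N4 and C5 are gone.

The step drawn here, read from left to right, is a 1,3-dipolar cycloaddition of a nitrile ylide to an alkene.

One convention for everything below: unless something else is named, barriers are counted from the complex of the two partners and given in electronic energy, in the gas phase, at B3LYP-D3(BJ)/def2-SVP. Also, by bond order is meant the Wiberg bond order in the IAO basis.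

Where along the stretch does the transition state lie? The transition state comes at 40% of the stretch of the path in which the bonds change. Look at the atom pairs C2, C7 and C5, C8 there: at 40% of the stretch of the path in which the bonds change, the electronic energy at B3LYP-D3(BJ)/def2-SVP in the gas phase is 10.9 kcal/mol above the complex of the two partners, with C2-C7 at 2.37 Å (bond order 0.23), C5-C8 at 2.50 Å (0.26). The climb comes out as a barrier of 10.9 kcal/mol at B3LYP-D3(BJ)/def2-SVP in the gas phase, in electronic energy, above the complex of the two partners. Right beside it stands a barrier of 12.8 kcal/mol at ωB97M-V/def2-TZVP//B3LYP-D3(BJ)/def2-SVP in the gas phase, in electronic energy, above the complex of the two partners.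

How far have the forming bonds got at that saddle point? The two forming bonds have made 25% of their change in bond order at the transition state, on average: by that measure (under 40% early, over 60% late) it is early; where it lies on the way, in per cent of the stretch, is another measure. Which of C5-C8 and C2-C7 has come further there? At the transition state, C5-C8 and C2-C7 are about equally far along. And along the whole path, do the two change together or one after the other? Along the path C5-C8 and C2-C7 change together. C5-C8 is half changed at 55% of the stretch of the path in which the bonds change, and C2-C7 is half changed at 58% of that stretch. The path has a single stage.

Look again at the pairs C2, C7 and C5, C8: at 100% of the stretch of the path in which the bonds change, the electronic energy at B3LYP-D3(BJ)/def2-SVP in the gas phase is 43.7 kcal/mol below the complex of the two partners, with C2-C7 at 1.72 Å (bond order 0.88), C5-C8 at 1.65 Å (0.95). From the point at 100% of that stretch the energy has 18.8 kcal/mol yet to fall to the minimum at the product end of the path. The calculation gives a -62.5 kcal/mol reaction energy at B3LYP-D3(BJ)/def2-SVP in the gas phase, in electronic energy, between the minima at the two ends of the path. On the same geometries the more reliable ωB97M-V/def2-TZVP gives this step a reaction energy of -70.6 kcal/mol.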